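`C[c:8]1[n:4][n:3][cH:5][n:2][n:7]1.CS[C:10]#[C:6]C>>CS[C:10]1=[C:6](C)[C@H:5]2[N:3]=[N:4][C@:8]1(C)[N:7]=[N:2]2`

`C[c:8]1[n:4][n:3][cH:5][n:2][n:7]1.CC[C:10]#[C:6]C>>CC[C:10]1=[C:6](C)[C@H:5]2[N:3]=[N:4][C@:8]1(C)[N:7]=[N:2]2`

The two reactions drawn here belong to one class: read from left to right, each is a Diels-Alder reaction of an azine with an alkyne.

Same in both the methylthio member and the ethyl member: the azine, a six-membered ring of four nitrogens, N2, N3, N4 and N7, and two carbons, C5 and C8. Going round the ring: C8, N4, N3, C5, N2, N7. C8 carries a methyl group and C5 a hydrogen. Also the same: the partner is an alkyne, C10 triple-bonded to C6, with a methyl group on C6. The bond changes are identical for both. C8-C10 forms and C5-C6 forms, and the alkyne carbons bridge the two ring carbons of the azine. No bond breaks as drawn. C10-C6 is triple in the alkyne and double in the product. In the product, N7-N2 and N4-N3 are drawn double, and C8-N7, C8-N4, N2-C5 and N3-C5 are drawn single.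

The one change is the group on C10. The methylthio member has a sulfur bound directly to C10, with a methyl group on that sulfur. The ethyl member has a methylene carbon there, carrying a methyl group. Either way, the varied group sits right on a reacting atom, one end of the new C8-C10 bond. The products are bridged bicycles with C5 and C8 as bridgeheads, joined by three two-atom bridges, and all four nitrogens stay in place.

All barriers here come from one level, B3LYP-D3(BJ)/def2-SVP, in the gas phase; both members' barriers are counted from the separated molecules; which barrier is the lower is said only for gaps over 1.0 kcal/mol; the geometries come from B3LYP-D3(BJ)/def2-SVP for both kinds of energy, the harmonic frequencies from the same level; the free energies are for 298.15 K, each molecule taken as an ideal gas at 1 atm; the free energy, unlike the electronic energy, counts that two separate molecules give up free motion to reach one saddle point. In electronic energy, the methylthio member has a barrier of 14.4 kcal/mol and the ethyl member one of 15.0 kcal/mol: the two lie 0.6 kcal/mol apart, too close to call. For the methylthio member the barrier in free energy is 30.1 kcal/mol, for the ethyl member it is 31.6 kcal/mol; between the two lies a gap of 1.5 kcal/mol, the methylthio member being the lower. The barriers move by +15.7 kcal/mol for the methylthio member and by +16.6 kcal/mol for the ethyl member between electronic energy and free energy; the gap between the two, counted as the ethyl member's barrier less the methylthio member's, changes from +0.6 kcal/mol to +1.5 kcal/mol, by 0.9 kcal/mol. Across 100 counted pairs of 84 reactions in this class, the same change of the kind of energy moves a barrier by 13.5 kcal/mol in the median and a pair's gap by 1.2 kcal/mol, sizes without sign; eight of ten gaps move by 1.8 kcal/mol or less; taken over the 46 pairs whose gap is called in electronic energy: the same order in free energy in 28, the other order in 1, too close to call in 17; this pair is among those counted. For a further pair of this class, the gap in free energy is estimated as the gap in electronic energy, plus or minus 1.8 kcal/mol in eight cases of ten; the barriers themselves move at least twice as far: 13.5 kcal/mol in the median against 1.2 kcal/mol; how true the harmonic treatment is lies outside these numbers. Worked on this pair: a move of 0.9 kcal/mol, within the allowance of 1.8 kcal/mol; and an order that cannot be called in electronic energy is called in free energy: the lower barrier is the methylthio member's.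

How often such an estimate holds was counted on some computed cases of the class; for further cases it may hold less often.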